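`COC[C@@H:5](C(=O)OC)[CH2:1][O:2][C:7](SC)=[S:4]`

The ring in which the bonds change has six atoms at the saddle point, S4, H5, C5, C1, O2 and C7, and each of them but the hydrogen carries its label in the reaction as drawn: `COC[C@@H:5](C(=O)OC)[CH2:1][O:2][C:7](SC)=[S:4]>>COC[C:5](C(=O)OC)=[CH2:1].CS[C:7](=[O:2])[SH:4]`. The left side is one molecule, a methyl ester. Its carbon C5 bears the ester group, a methoxymethyl group, the hydrogen H5 and the methylene carbon C1. C1 is joined to O2, and O2 to C7, the carbon of a thiocarbonyl group; C7 bears the sulfur S4 through a double bond and a methylsulfanyl group through a single bond. C5 is a stereocentre as drawn. Read along the chain, the atoms run H5, C5, C1, O2, C7, S4, and S4, at the far end, is the atom that holds H5 on the right side of the arrow.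

That right side shows two molecules. One is the alkene `[CH2:1]=[C:5](COC)C(=O)OC`, in which C5 keeps the ester group and the methoxymethyl group and is a stereocentre no longer. The other is `CS[C:7](=[O:2])[SH:4]`, in which C7 bears O2 through a double bond, S4 as a thiol sulfur, and the methylsulfanyl group.

Now the bonds, one at a time. H5-C5 breaks, and H5-S4 forms: the hydrogen passes from carbon to sulfur. C1-O2 breaks, and this parts the one molecule into two. C5-C1 rises to a double bond. O2-C7 rises to a double bond, and C7-S4 drops to a single bond. Every species as drawn is neutral, and the ester, methoxymethyl and methylsulfanyl groups appear unchanged on the right.

Each number in a solvent rests on single points at the gas-phase geometries, in electronic energy at B3LYP-D3(BJ)/def2-SVP, and is set against the gas phase; the barrier is counted from the minimum at the reactant end of the path; up to 0.5 kcal/mol counts as about the same. The calculation gives this step a barrier of 34.2 kcal/mol in the gas phase. For acetonitrile, the conductor-like model raises the barrier by 0.4 kcal/mol; SMD raises it by 0.4 kcal/mol: both count as about the same as in the gas phase. The ester group stands on C5 on both sides of the arrow. For toluene, the conductor-like model raises the barrier by 0.2 kcal/mol; SMD raises it by 0.2 kcal/mol: both count as about the same as in the gas phase. Acetonitrile and toluene leave the barrier about where the other does, 0.2 kcal/mol apart, both in the conductor-like model. The methylsulfanyl group stands on C7 on both sides of the arrow. The charges are IAO charges. The named atoms are the methylene carbon C1, the ester-bearing carbon C5, the oxygen O2, the carbon C7, the sulfur S4 and the hydrogen H5, and at them H5-S4 forms, H5-C5 breaks, C1-O2 breaks, C5-C1 rises to a double bond, O2-C7 rises to a double bond and C7-S4 drops to a single bond. The named atoms bear 0.16 e more charge, whatever its sign, at the transition state than at the reactant end of the path. In every 100 steps computed alike whose named atoms bear over 0.10 e more charge, signs aside, at the transition state, acetonitrile in the conductor-like model lowers the barrier in 64, raises it in 15 and leaves it about the same in 21: this step belongs to the 21 with about the same barrier; in SMD acetonitrile leaves this step's barrier about the same.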